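`CO[B:1](OC)[C@H:8]1[CH:3]=[CH:6][CH:7]=[C:2]1c1ccncc1>>CO[B:1](OC)[C@@H:3]1[CH:8]=[C:2](c2ccncc2)[CH:7]=[CH:6]1`

`CO[B:1](OC)[C@H:8]1[CH:3]=[CH:6][CH:7]=[C:2]1Cl>>CO[B:1](OC)[C@@H:3]1[CH:8]=[C:2](Cl)[CH:7]=[CH:6]1`

The pair shown is made of two reactions of a single class: from left to right as drawn, a [1,5]-sigmatropic shift of a boryl group around a cyclopentadiene ring each time.

Same core in both reactions: a five-membered carbon ring holding a dimethoxyboryl group. The labels run alike in the two members, so one account covers the pair.

Left-hand side, for the 4-pyridyl member and the chloro member: a cyclopentadiene with boron on C8, which also holds a hydrogen. Right-hand side: again a cyclopentadiene, with boron on C3, likewise beside a hydrogen. What the right-hand side has and the left-hand side lacks: B1-C3 is the new bond, C8-C2 rises to a double bond, and C6-C7 rises to a double bond. What is gone: B1-C8 is lost, C3-C6 drops to a single bond, and C7-C2 drops to a single bond.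

The one thing that differs is the group on C2. In the 4-pyridyl member it is a pyridine ring, joined through the carbon opposite its nitrogen; in the chloro member it is a chlorine atom. The group is on C2 on both sides of each reaction, and C2 is itself an atom whose bonds change, as one end of C8-C2 and of C7-C2. On the left-hand side, C2 is bonded directly to C8, so the group is next to the carbon that holds boron. On the right-hand side, C8 stands between C2 and C3, so the carbon that holds boron is no neighbour of C2.

The reaction energies compared are electronic ones, from the single level B3LYP-D3(BJ)/def2-SVP; a reaction energy is, for both members, the difference between the reactant and the product, each at its lowest located minimum, left-hand side subtracted from right-hand side; the same structures, those optimised in the gas phase, are used in both media; two reaction energies within 1.0 kcal/mol of each other are too close to call; otherwise the more negative one is named as the lower.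

In the gas phase the 4-pyridyl member shows a reaction energy of 3.6 kcal/mol, the chloro member one of -0.4 kcal/mol; the chloro member's reaction energy is the lower of the two, by 4.0 kcal/mol.

In a conductor-like polarizable continuum model of acetonitrile, 3.3 kcal/mol is computed as the reaction energy of the 4-pyridyl member, 0.5 kcal/mol as that of the chloro member: a difference of 2.8 kcal/mol, and the chloro member lies lower.

Run the chloro member's reaction forwards and the 4-pyridyl member's backwards, on paper: the energy of that exchange is the chloro member's reaction energy less the 4-pyridyl member's.

The shifts from the gas phase to the conductor-like model of acetonitrile are -0.3 kcal/mol (the 4-pyridyl member) and +0.9 kcal/mol (the chloro member); with its sign, the difference is -4.0 kcal/mol before and -2.8 kcal/mol after the change, 1.2 kcal/mol apart.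

The count for this class covers 65 pairs built from 50 reactions: by size, reaction energies shift by 0.2 kcal/mol in the median and differences change by 0.3 kcal/mol; eight in ten differences change by no more than 0.9 kcal/mol; a lower member can be named in the gas phase in 47 pairs: in the conductor-like model of acetonitrile the same member is lower in 46, the other in none, and the call is too close in 1; this pair was itself counted.

For one more pair from the class, carry the difference in the gas phase over unchanged; eight times out of ten the difference in the conductor-like model of acetonitrile lies within 0.9 kcal/mol of that; in 46 of the 47 ranked pairs the lower member stays the same; in this class one reaction energy alone shifts no more than a difference changes: 0.2 kcal/mol against 0.3 kcal/mol in the median; the accuracy of the continuum model is not what these counts test.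

For this pair the rule is off by 1.2 kcal/mol, a miss outside the 0.9 kcal/mol that covers eight pairs in ten; the ranking is the same both times: the chloro member lies lower in the gas phase and in the conductor-like model of acetonitrile.

How often such an estimate holds was counted on some computed cases of the class; for further cases it may hold less often.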